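Two double bonds, one four-membered ring to close. The forecaster thought at once that such a four-center closure should be uneven, with one new bond running ahead of the other.

I look at the structures myself. The reaction is `C[C:2](C)=[CH:7]N.N[CH:3]=[O:1]>>C[C:2]1(C)[C@H:3](N)[O:1][C@@H:7]1N`. To fix the names: partner A is `C[C:2](C)=[CH:7]N`, which bears C2 and C7, and partner B is `N[CH:3]=[O:1]`, which bears O1 and C3. C2 carries two methyl groups. C7 carries an amino group. C3 carries the other amino group and is doubly bonded to O1. In the product, C2-C3 is a new bond and C7-O1 is a new bond. The ring of the product is an oxetane with two amino groups on it.

Now the forecast, step by step. The forecaster reasoned that the amino group on C7 pushes electron density onto C2. It reasoned that C3 would be the electrophilic end, damped by the nitrogen beside it. C2-C3 should therefore be the more developed bond at the saddle point. C7-O1 was expected to be comparatively long and still at an early stage. The forecaster thought that the two methyl groups on C2 would keep C2-C3 from becoming very short and would add something to the barrier. The forecaster argued that a deactivated carbonyl partner and a small ring should make the barrier high. Averaging an advanced bond against a lagging one, the forecaster would place the transition state centrally between reactants and product.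

I commit to that picture and turn to the geometry. The reacting atoms form a ring of four atoms at the transition state. The optimised saddle point has C2-C3 measuring 1.82 Å at the transition state. On this carbon-carbon distance, the forecast of 2.05 Å for C2-C3 was 0.23 Å too long. Next the carbon-oxygen contact. The same structure shows C7-O1 measuring 2.18 Å. The forecast of 2.35 Å for C7-O1 was 0.17 Å too long.

How far along are the bonds? I need a definition here: by bond order is meant the Wiberg bond order in the IAO basis, at B3LYP-D3(BJ)/def2-SVP. By that count, C2-C3 has covered 63% of the way to its product bond order at the transition state, and C7-O1 has covered 24% of the way to its product bond order. For the pair, the two forming bonds have made 44% of their change in bond order on average. As for where the saddle point lies, the blind forecast that the transition state would be central holds: the saddle point is central.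

Now the height. A convention comes with it: barriers are counted from the separated molecules; unless something else is named they are given in electronic energy, in the gas phase, at M06-2X/def2-TZVP//B3LYP-D3(BJ)/def2-SVP. I start at the level of the geometry, where the cost can be split between the partners. There, the 17.4 kcal/mol of electronic energy to distort partner A, the 26.1 kcal/mol of electronic energy to distort partner B and the electronic interaction energy of -2.6 kcal/mol between them add up to the barrier of 40.9 kcal/mol in electronic energy above the separated molecules at B3LYP-D3(BJ)/def2-SVP in the gas phase. Then the refined energy. The calculation finds a barrier of 42.8 kcal/mol in electronic energy above the separated molecules at M06-2X/def2-TZVP//B3LYP-D3(BJ)/def2-SVP in the gas phase. Set beside that number, the blind forecast of 34.0 kcal/mol for the barrier in electronic energy above the separated molecules at M06-2X/def2-TZVP//B3LYP-D3(BJ)/def2-SVP in the gas phase was 8.8 kcal/mol too low.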